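The question is which bonds change when this diazo compound meets this alkyne, and what barrier the calculation gives for the step. In `O=S(=O)(c1ccccc1)[CH:3]=[N+:2]=[N-:1]` the carbon C3 carries one hydrogen and a phenylsulfonyl group, attached through sulfur, and it is doubly bonded to N2, which bears the formal positive charge; the end atom N1 bears the formal negative charge. In `N#CC[C:8]#[CH:7]` the triple bond joins C7, which carries one hydrogen, to C8, which carries a methylene group that leads on to a cyano group. The reaction as drawn is `O=S(=O)(c1ccccc1)[CH:3]=[N+:2]=[N-:1].N#CC[C:8]#[CH:7]>>N#CC[C:8]1=[CH:7][N:1]=[N:2][C@H:3]1S(=O)(=O)c1ccccc1`. As drawn, from left to right, this step is a 1,3-dipolar cycloaddition of a diazo compound to an alkyne.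

The reacting ends of the diazo compound are C3 and N1, and the reacting atoms of the alkyne are C8 and C7. Two bonds form. C3-C8 joins the carbon bearing the phenylsulfonyl group to the carbon bearing the cyanomethyl side chain, and N1-C7 joins the end nitrogen to the alkyne carbon bearing the hydrogen. At the saddle point the reacting atoms form a ring of five atoms. C3-N2 drops to a single bond. C8-C7 drops from a triple to a double bond. N1-N2 is drawn double on both sides of the arrow.

The product `N#CC[C:8]1=[CH:7][N:1]=[N:2][C@H:3]1S(=O)(=O)c1ccccc1` holds a new ring of five atoms and no formal charges. In it C3 is a stereocentre bearing its hydrogen and the phenylsulfonyl group, C8 bears the cyanomethyl side chain, and C7 bears its hydrogen.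

Geometries from B3LYP-D3(BJ)/def2-SVP; on them electronic energies in the gas phase, barriers from the separated molecules. 20.8 kcal/mol at B3LYP/def2-SVP, 9.0 kcal/mol at B3LYP-D3(BJ)/def2-SVP: this step's barrier moves by -11.8 kcal/mol between the two. The class's own record, 226 steps computed alike: a median move of -7.9 kcal/mol, eight of ten from -9.7 kcal/mol to -6.2 kcal/mol: this step lies under the lower end of that span. For a next step of this class computed alike: add the class's median to the barrier at B3LYP/def2-SVP and allow for 1.8 kcal/mol: so near the sum came to the barrier at B3LYP-D3(BJ)/def2-SVP in eight of ten or more of these steps. On this step itself 20.8 kcal/mol with the median added gives 12.9 kcal/mol, 3.9 kcal/mol from the 9.0 kcal/mol at B3LYP-D3(BJ)/def2-SVP: outside that allowance.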